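Let us put the first structure on the board and simply look at it, with nothing changed. It is `C=C(N)CC(C)(N)N`, and with labels on the atoms that take part it is written `N[C:4](=[CH2:10])[CH2:1][C:7](N)([NH2:8])[CH3:3]`. What we see is an open chain, no ring anywhere. On one side C4 carries an amino group, a double bond to the methylene carbon C10, and a single bond to the methylene carbon C1. C1 is bonded to C7, a saturated carbon with four heavy neighbours: C1, the methyl carbon C3, an unlabelled amino nitrogen, and the amino nitrogen N8. H8 is one of the hydrogens on N8, and H3 is one of the hydrogens on C3.

Which of several like atoms carries a label into the next step is our convention, no finding; otherwise an atom keeps its label throughout. From the first structure to the last, by the labels: C10-H8, C1-H3 and C4-N8 are there at the end and were not at the start; N8-H8, C7-C1 and C3-H3 were there at the start and are not at the end.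

What does each of the two steps do to the drawing, which molecules stand between the two ends, and how high are the saddle points? We take the steps one by one.

If we count from H8 along N8, C7, C1 and C4 to C10, we count six atoms, and H8 and C10 are the two termini of that string. In step 1 C10-H8 forms and N8-H8 and C7-C1 break. At the saddle point the reacting atoms form a ring of six atoms. With C7 and C1 unbonded, the drawing is divided into two molecules. They are `C=C(C)N` and `[H]/N=C(\C)N`, with labels `N[C:4]([CH3:10])=[CH2:1]` and `[H]/[N:8]=[C:7](/N)[CH3:3]`. In the one product C10 is a methyl carbon that bears the former H8. C10-C4 drops to a single bond and C4-C1 rises to a double bond, and C1 is now a terminal methylene. In its partner N8 bears one hydrogen, and C7-N8 rises to a double bond. C7 keeps its methyl carbon C3 and its unlabelled amino group.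

How high is the saddle point between these two sides? All energies here are electronic energies, without zero-point or thermal corrections, at B3LYP-D3/TZVP in the gas phase; a barrier counts from the side before its step, each molecule optimised on its own. Bond orders and charges are ours, at B3LYP-D3(BJ)/def2-SVP on the RGD1 data set's geometries; the energies, at B3LYP-D3/TZVP, are the set's own; it tied each saddle point to its reaction by a trained classifier and reports no path followed from any of them at a DFT level. For the forward direction we get a barrier of 42.1 kcal/mol for step 1. The two products come with a reaction energy of 7.0 kcal/mol for step 1, and the way back has a reverse barrier of 35.1 kcal/mol for step 1.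

What does the six-membered ring look like there? The optimised structure has C10-H8 at 1.38 Å and N8-H8 at 1.34 Å and C7-C1 at 2.11 Å at the saddle point of step 1. A word on terms as we turn to bond orders: the bond orders are of Wiberg's kind, in the IAO basis and the charges are IAO charges, at B3LYP-D3(BJ)/def2-SVP on the data set's geometries. For the three bonds that form or break, the calculation finds a C10-H8 bond order of 0.46 at the saddle point of step 1, an N8-H8 bond order of 0.44 and a C7-C1 bond order of 0.43. The three ring bonds that only change their order show a C7-N8 bond order of 1.37, a C4-C1 bond order of 1.35 and a C10-C4 bond order of 1.27.

Now the second step, which has these two molecules as its reactants. H3, C3, C7 and N8 belong to the molecule with the carbon-nitrogen double bond, C4 and C1 to its partner with the carbon-carbon double bond: six atoms in all. In step 2 C1-H3 and C4-N8 form and C3-H3 breaks. At this saddle point too the reacting atoms form a ring of six atoms. The product is one molecule, `C=C(N)NC(C)(C)N`, with labels `N[C:4]([CH3:10])([NH:8][C:7](N)=[CH2:3])[CH3:1]`. We read it atom by atom. C4 is a saturated carbon with four heavy neighbours: its amino nitrogen, the methyl carbons C10 and C1, and N8. C1 bears the former H3, and C4-C1 drops to a single bond. N8 bridges C4 and C7. N8-C7 drops to a single bond and C7-C3 rises to a double bond. C3 is a terminal methylene, and C7 keeps its unlabelled amino group. The product, like the molecule we began with, is an open chain.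

How high is this saddle point, and how do its bonds stand? The climb comes out as a barrier of 34.5 kcal/mol for step 2. The product side brings a reaction energy of -3.7 kcal/mol for step 2, and the way back has a reverse barrier of 38.2 kcal/mol for step 2. In the geometry we find C1-H3 at 1.24 Å and C4-N8 at 2.53 Å and C3-H3 at 1.66 Å at the saddle point of step 2. The bonds that form or break show a C1-H3 bond order of 0.63, a C4-N8 bond order of 0.19 and a C3-H3 bond order of 0.27. Around the remainder of the ring we have a C7-C3 bond order of 1.30, an N8-C7 bond order of 1.52 and a C4-C1 bond order of 1.25.

With all three sides on the board, we can lay the two steps end to end and look at the energies as a whole. We have joined these steps, which the data set holds as separate entries: one entry's product side is the next entry's reactant side, and its energies in the two entries agree within 0.05 kcal/mol. The numbers do not say that a molecule would take this road. How is a height on this road made up? The products of step 1 lie 7.0 kcal/mol above the starting molecule; step 2's barrier is 34.5 kcal/mol; so its saddle point lies 41.5 kcal/mol above the starting molecule. Which point stands highest? The highest point of this chain is the saddle point of step 1, 42.1 kcal/mol above the starting molecule. And the largest rise? The largest rise from a point of this chain to a later saddle point is 42.1 kcal/mol, from the starting molecule to the saddle point of step 1. Where does the chain leave us? This chain ends 3.3 kcal/mol above the starting molecule. Does one step stand out from its neighbour? Step 1's barrier, 42.1 kcal/mol, is the largest, but the largest rise to step 2's saddle point lies within 3.0 kcal/mol of it: no step of this chain is called the slowest.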